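In `CC(C)(C)[C+]([CH:6]=[CH2:9])/[CH:5]=[CH:2]/C>>CC(C)(C)C1=[CH:5][C@@H:2](C)[CH2:9][CH+:6]1`, which bonds change between the labelled atoms, and what barrier does the step have?

A tert-butyl group sits on the central carbon of `[CH2:9]=[CH:6][C+](/[CH:5]=[CH:2]/C)C(C)(C)C`, the unlabelled atom that bears the formal positive charge. That carbon is flanked by two alkenyl arms. One arm is a vinyl group: C6 bears one hydrogen and is joined by a double bond to C9, a methylene end with two hydrogens. The other arm is a propenyl group: C5 bears one hydrogen and is joined by a double bond to C2, which bears one hydrogen and a methyl group, and this double bond is drawn trans. The two ends of the five-carbon chain are therefore C9 and C2, with hydrogens alone on C9, a methyl group on C2, and the tert-butyl group on the central carbon between C5 and C6.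

The step drawn here, read from left to right, is a 4 pi electrocyclic ring closure of a pentadienyl cation.

The bond that forms is C9-C2, which joins the two ends of the chain. C9-C6 drops to a single bond, and C5-C2 drops to a single bond. The product `C[C@@H:2]1[CH:5]=C(C(C)(C)C)[CH+:6][CH2:9]1` is a five-membered carbocycle: C2 now bears the methyl group, one hydrogen and the new ring bond and is drawn as a single stereocentre, C9 is a ring methylene, C5 carries a double bond to the carbon with the tert-butyl group, and C6 bears the formal positive charge.

The geometries come from B3LYP-D3(BJ)/def2-SVP; the barriers, electronic energies in the gas phase, count from the reactant at its lowest located minimum.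

+0.4 kcal/mol: by so much this step's barrier moves from B3LYP-D3(BJ)/def2-SVP, 9.9 kcal/mol, to B3LYP-D3(BJ)/def2-TZVP, 10.3 kcal/mol.

Among the 188 steps of its class computed alike the median move is 0.0 kcal/mol; between -0.8 kcal/mol and +0.4 kcal/mol lie eight of ten: this step lies at the upper edge of that span.

Between B3LYP-D3(BJ)/def2-SVP and B3LYP-D3(BJ)/def2-TZVP the class's median move is small, 0.0 kcal/mol: on a next step of this class computed alike it is the allowance that counts: 0.8 kcal/mol around the barrier at B3LYP-D3(BJ)/def2-SVP with the median added, as in eight of ten or more of these steps.

On this step itself 9.9 kcal/mol with the median added gives 9.9 kcal/mol, 0.4 kcal/mol from the 10.3 kcal/mol at B3LYP-D3(BJ)/def2-TZVP: within that allowance; taken as it is, the barrier at B3LYP-D3(BJ)/def2-SVP misses that at B3LYP-D3(BJ)/def2-TZVP by 0.4 kcal/mol; this step is one of the 188 steps counted.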